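The bonds to make in `c1csc([C:2]#[N+:9][O-:4])c1.Br[CH:7]=[CH2:1]>>Br[C@@H:7]1[C:2](c2cccs2)=[N:9][O:4][CH2:1]1` are C2-C7 and O4-C1. The carbon C2 of the nitrile oxide picks up C7 of the vinyl bromide, and the oxygen O4 picks up the methylene end C1. C7-C1 drops to a single bond. C2-N9 is drawn triple on the left and double on the right. The bromine stays on C7 and the thiophene ring stays on C2. The reacting atoms form a ring of five atoms at the transition state.

As drawn, from left to right, this step is a 1,3-dipolar cycloaddition of a nitrile oxide to an alkene.

Before I plan around this step, I want one thing straight: a single saddle point can be quoted as several barriers. How high is the climb? Which figure belongs to which kind of energy, and how far apart do the figures lie?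

First the ground rules: the setting, unless another is named: electronic energy, ωB97M-V/def2-TZVP//B3LYP-D3(BJ)/def2-SVP, the gas phase, with a barrier measured from the separated molecules. On that footing the calculation gives a 14.2 kcal/mol barrier at ωB97M-V/def2-TZVP//B3LYP-D3(BJ)/def2-SVP in the gas phase, in electronic energy, above the separated molecules. That bare figure is the starting line for everything below.

Put zero-point energy in and the same saddle point stands at a 15.0 kcal/mol barrier at ωB97M-V/def2-TZVP//B3LYP-D3(BJ)/def2-SVP in the gas phase, in electronic energy with zero-point energy, above the separated molecules. The barrier, counted from the separated molecules, moves by 0.8 kcal/mol when electronic energy with zero-point energy takes the place of electronic energy at B3LYP-D3(BJ)/def2-SVP in the gas phase: the two values count as about the same.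

Enthalpy is the next entry in my notebook. The enthalpy of activation is the difference in enthalpy between the transition state and the separated reactants at a given temperature. For this step the figure is a 14.5 kcal/mol barrier at ωB97M-V/def2-TZVP//B3LYP-D3(BJ)/def2-SVP in the gas phase, in enthalpy, above the separated molecules. The barrier, counted from the separated molecules, moves by 0.3 kcal/mol when enthalpy takes the place of electronic energy at B3LYP-D3(BJ)/def2-SVP in the gas phase: the two values count as about the same.

Then comes free energy. Here the saddle point comes in at a 27.1 kcal/mol barrier at ωB97M-V/def2-TZVP//B3LYP-D3(BJ)/def2-SVP in the gas phase, in free energy (harmonic, 1 atm), above the separated molecules. The barrier, counted from the separated molecules, rises by 12.9 kcal/mol when free energy (harmonic, 1 atm) takes the place of electronic energy at B3LYP-D3(BJ)/def2-SVP in the gas phase.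

With the low modes treated after Grimme, the calculation arrives at a 28.0 kcal/mol barrier at ωB97M-V/def2-TZVP//B3LYP-D3(BJ)/def2-SVP in the gas phase, in free energy (low modes after Grimme, 1 atm), above the separated molecules. The barrier, counted from the separated molecules, rises by 13.8 kcal/mol when free energy (low modes after Grimme, 1 atm) takes the place of electronic energy at B3LYP-D3(BJ)/def2-SVP in the gas phase.

The last switch is the standard state. Taken at the other standard state, the harmonic treatment comes to a 25.2 kcal/mol barrier at ωB97M-V/def2-TZVP//B3LYP-D3(BJ)/def2-SVP in the gas phase, in free energy (harmonic, 1 M), above the separated molecules, and the treatment after Grimme comes to a 26.1 kcal/mol barrier at ωB97M-V/def2-TZVP//B3LYP-D3(BJ)/def2-SVP in the gas phase, in free energy (low modes after Grimme, 1 M), above the separated molecules.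

Where does the step end up, once the ring is closed?

The step has a reaction energy of -46.5 kcal/mol at ωB97M-V/def2-TZVP//B3LYP-D3(BJ)/def2-SVP in the gas phase, in electronic energy, between the minima at the two ends of the path. It also has a reaction energy of -38.5 kcal/mol at B3LYP-D3(BJ)/def2-SVP in the gas phase, in electronic energy, between the minima at the two ends of the path.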